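`C[N:6]1[CH2:8][C@@:7](C)(C(F)(F)F)[C:3]1=O`

Two bonds have to break on this board, C7-C3 and C8-N6, and we write the whole step out to keep the labels in front of us: `C[N:6]1[CH2:8][C@@:7](C)(C(F)(F)F)[C:3]1=O>>C[N:6]=[C:3]=O.C[C:7](C(F)(F)F)=[CH2:8]`. The step drawn here, read from left to right, is a [2+2] cycloreversion of a beta-lactam to an alkene and an isocyanate.

Let us read the left side slowly. The reactant `C[N:6]1[CH2:8][C@@:7](C)(C(F)(F)F)[C:3]1=O` holds a four-membered ring. Going round it we pass N6, then C3, then C7, then C8, and C8 is bonded back to N6. N6 carries a methyl group. C3 carries the carbonyl oxygen. C7 is a quaternary carbon and a stereocentre, with a methyl group and the trifluoromethyl group on it. C8 is a methylene with two hydrogens.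

Now the right side. N6 and C3 stay bonded and leave, with the carbonyl oxygen and the methyl group on nitrogen, as the isocyanate `C[N:6]=[C:3]=O`. C7 and C8 stay bonded and leave, with the methyl and trifluoromethyl groups, as the alkene `[CH2:8]=[C:7](C)C(F)(F)F`. The two bonds that break lie opposite each other in the ring. N6-C3 rises to a double bond. C7-C8 rises to a double bond. C3 keeps its oxygen and now stands between two double bonds, while C7 is a stereocentre no longer.

To follow this along the path we need a yardstick for energies and for bonds. Energies are given in electronic energy at B3LYP-D3(BJ)/def2-SVP in the gas phase and a barrier is counted from the minimum at the reactant end of the path, unless something else is named. Charges are IAO charges and bond orders are Wiberg bond orders in the IAO basis.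

Our eyes go to C7-C3 and C8-N6, and along the path the point at 3% of the stretch of the path in which the bonds change has an electronic energy at B3LYP-D3(BJ)/def2-SVP in the gas phase of 19.9 kcal/mol above the minimum at the reactant end of the path, with 1.59 Å for C7-C3 (bond order 0.85), 1.67 Å for C8-N6 (0.90).

Now we turn to the height of the pass. How high is the climb from the reactant end? The calculation finds a barrier of 59.1 kcal/mol at B3LYP-D3(BJ)/def2-SVP in the gas phase, in electronic energy, above the minimum at the reactant end of the path. Beside it stands a barrier of 61.3 kcal/mol at ωB97M-V/def2-TZVP//B3LYP-D3(BJ)/def2-SVP in the gas phase, in electronic energy, above the minimum at the reactant end of the path. The path runs in one stage.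

Where does the transition state lie? At the transition state the two breaking bonds stand, on average, at 66% of their change in bond order; under 40% counts as early and over 60% as late, so it is late; the per cent of the stretch measures something else, the place on the way.

We return to C7 and C3, and to C8 and N6, on the same stretch: the point at 66% of the stretch of the path in which the bonds change has an electronic energy at B3LYP-D3(BJ)/def2-SVP in the gas phase of 59.1 kcal/mol above the minimum at the reactant end of the path, with 2.03 Å for C7-C3 (bond order 0.34), 2.13 Å for C8-N6 (0.29).

The point at 66% of that stretch is not the path's end: its energy stands 47.5 kcal/mol above the minimum at the product end of the path. The step carries an 11.6 kcal/mol reaction energy at B3LYP-D3(BJ)/def2-SVP in the gas phase, in electronic energy, between the minima at the two ends of the path.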